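`C[N:1](C)Cc1ccoc1.CC(=O)[CH2:3][Br:9]`

Study notes, one step, starting from the drawing. N1 is a tertiary amine nitrogen: it carries two methyl groups and a methylene that leads to a furan ring. The furan is a ring of five atoms with one oxygen in it. C3 is a methylene with Br9 on it, and its other neighbour is the carbonyl carbon of a ketone that also bears a methyl group. The whole step as drawn: `C[N:1](C)Cc1ccoc1.CC(=O)[CH2:3][Br:9]>>CC(=O)[CH2:3][N+:1](C)(C)Cc1ccoc1.[Br-:9]`. The step drawn here, read from left to right, is a Menshutkin reaction (an amine with an alkyl halide).

The two sides of the drawing say what must change: N1-C3 forms and C3-Br9 breaks. On the right N1 has four carbon neighbours and a formal positive charge, and Br9 stands alone as bromide with a formal negative charge. The furan ring and the methyl groups on N1 stay as drawn.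

From the structures alone, the forecaster pictured a single displacement with N1 coming in on the side of C3 opposite Br9. It expected one saddle point and two bond changes running together through it. It guessed a transition state midway along the path. The forecaster reasoned that the carbonyl next to C3 should make the displacement go readily. It also thought the furan-bearing group should weaken the nitrogen a little and push the barrier up slightly. It expected those two effects to fix the height of the barrier.

Conventions for the energies: barriers are counted from the complex of the two partners; the geometries were optimised in that medium too; unless something else is named they are given in electronic energy, in a conductor-like polarizable continuum model of acetonitrile, at B3LYP-D3(BJ)/ma-def2-SVP (with p functions on hydrogen). Charges are IAO charges and bond orders are Wiberg bond orders in the IAO basis.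

Along the computed path, N1-C3 and C3-Br9 are the bonds to watch. 1% into the stretch of the path in which the bonds change, the electronic energy at B3LYP-D3(BJ)/ma-def2-SVP (with p functions on hydrogen) in a conductor-like polarizable continuum model of acetonitrile stands at 3.0 kcal/mol above the complex of the two partners; N1-C3 is 2.65 Å long (bond order 0.05), C3-Br9 is 2.03 Å long (0.88).

Where does the transition state lie? The transition state lies at 39% of the stretch of the path in which the bonds change. The blind forecast that the transition state would be central does not hold: judged by how far the bond changes have come, the transition state is early.

The climb to it, in the calculation, is a barrier in electronic energy above the complex of the two partners at B3LYP-D3(BJ)/ma-def2-SVP (with p functions on hydrogen) in a conductor-like polarizable continuum model of acetonitrile that comes to 8.0 kcal/mol. Beside it stands a barrier in electronic energy above the complex of the two partners at ωB97M-V/def2-TZVP//B3LYP-D3(BJ)/ma-def2-SVP (with p functions on hydrogen) in a conductor-like polarizable continuum model of acetonitrile that comes to 13.6 kcal/mol. The blind forecast of 16.0 kcal/mol for the barrier in electronic energy above the complex of the two partners at B3LYP-D3(BJ)/ma-def2-SVP (with p functions on hydrogen) in a conductor-like polarizable continuum model of acetonitrile came out 8.0 kcal/mol too high. As for the shape of the path, the blind forecast that the path would run in one stage holds: the path runs in one stage.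

Do the two bonds change together or one after the other? N1-C3 reaches half of its change at 56% of the stretch of the path in which the bonds change; C3-Br9 reaches half of its change at 43% of that stretch. The blind forecast that the two bonds would change together along the path has the numbers leaning against it: they put C3-Br9 ahead of N1-C3, though not by enough on every measure for a firm call.

Next stop on the path: N1-C3 and C3-Br9 once more. 75% into the stretch of the path in which the bonds change, the electronic energy at B3LYP-D3(BJ)/ma-def2-SVP (with p functions on hydrogen) in a conductor-like polarizable continuum model of acetonitrile stands at 2.0 kcal/mol below the complex of the two partners; N1-C3 is 1.86 Å long (bond order 0.68), C3-Br9 is 2.72 Å long (0.15). The point at 75% of that stretch is not the path's end: its energy stands 23.1 kcal/mol above the minimum at the product end of the path. The calculation gives a -25.1 kcal/mol reaction energy in electronic energy between the minima at the two ends of the path at B3LYP-D3(BJ)/ma-def2-SVP (with p functions on hydrogen) in a conductor-like polarizable continuum model of acetonitrile.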